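The ring of atoms in which the bonds change belongs to the saddle point of `N#C[CH:4]=[CH2:1].C[CH2:6][CH3:5]>>C[CH:6]=[CH2:5].N#C[CH2:4][CH3:1]`, where the reacting atoms form a ring of six: C1, C4, H6, C6, C5 and H5, taken round the ring. Sorted by what happens to the bonds, this step stands with steps that start from two molecules, from a public data set, recomputed at one level, in which likewise two carbon-hydrogen bonds form, two carbon-hydrogen bonds break, a carbon-carbon single bond becomes a double bond and a carbon-carbon double bond becomes a single bond. For the class it counts which bonds change and which of them share an atom, nothing else in the molecules; no member has more than 10 non-hydrogen atoms. One partner is acrylonitrile, `[CH2:1]=[CH:4]C#N`. Its double bond C4-C1 joins C4, which bears the cyano group and one hydrogen, to the methylene end C1, which bears two hydrogens. The other partner is propane, `C[CH2:6][CH3:5]`, a chain of three carbons. C6 is its central carbon and bears the unlabelled methyl group, H6 and one other hydrogen; C5 is a methyl carbon at the end of the chain and bears H5 and two other hydrogens. Propane supplies both hydrogens of the step from neighbouring carbons, and acrylonitrile receives them on the two carbons of its double bond. C6-H6 breaks and H6-C4 forms, placing H6 on the carbon with the cyano group. C5-H5 breaks and H5-C1 forms, placing H5 on the methylene end. C6-C5 rises to a double bond, and C4-C1 drops to a single bond. The new double bond of propene, `[CH2:5]=[CH:6]C`, links C6, now bearing the methyl group and one hydrogen, to C5, now a methylene end; in propanenitrile, `[CH3:1][CH2:4]C#N`, C4 is a methylene carbon with the cyano group and C1 is a methyl carbon. The two barriers told here count from the separated molecules; in this class two molecules meet at the saddle point; all at B3LYP-D3(BJ)/def2-SVP, geometries and harmonic frequencies too, as ideal gases at 298.15 K and 1 atm each. From electronic to Gibbs free energy a barrier adds three changes: zero-point energy, thermal enthalpy, and entropy times minus the temperature. This step has an electronic barrier of 39.3 kcal/mol; in free energy it stands at 47.8 kcal/mol: a correction of +8.5 kcal/mol. By itself the entropy term is +12.3 kcal/mol: two molecules that moved freely are one unit at the saddle point, and that motion is now vibration. Four in five of 74 counted steps of the class show a correction from +7.2 kcal/mol to +9.0 kcal/mol, median +8.1 kcal/mol; this step's correction lies inside that range. With only the electronic barrier of a further step in hand: add 8.1 kcal/mol, keep 0.9 kcal/mol as margin; at least four of five counted steps lay inside. Here: 47.4 kcal/mol by the sum, 47.8 kcal/mol by the calculation: 0.4 kcal/mol apart, inside the margin. This step's electronic barrier is better taken from ωB97M-V/def2-TZVP, which on the same geometries gives 47.7 kcal/mol.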